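On seeing the structures the forecaster thought of the boron atom and of where it would go. The step on the page is `Clc1cccc([C:7](=[O:2])[CH2:3][B:5]2OCCCO2)c1>>Clc1cccc([C:7]([O:2][B:5]2OCCCO2)=[CH2:3])c1`. The step drawn here, read from left to right, is a 1,3-shift of boron from carbon to oxygen in an alpha-boryl ketone. On the left, B5 is bonded to the methylene carbon C3, and C3 is bonded to the ketone carbon C7, which carries O2 as its double-bonded oxygen. C7 also carries a benzene ring with a chlorine in the meta position. The boron ring in the drawing has six members: boron, two oxygens and three carbons. That ring stays as drawn on both sides. On the right, B5 is bonded to O2, and C3 and C7 share a double bond. Read off the drawing, B5-O2 forms and B5-C3 breaks. C7-O2 drops to a single bond, and C3-C7 rises to a double bond.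

The forecaster reasoned that the two ring oxygens would already push electron density into boron. A boron fed that way should be less eager to accept O2. The forecaster judged this the main cost of the step. The ring of B5, C3, C7 and O2 at the transition state should add a further cost. The forecaster inferred a barrier from these two costs. The breaking B5-C3 should be stretched well past its normal length at the transition state, and the forming B5-O2 should still be long. The forecaster reasoned that the new boron-oxygen bond would be much stronger than the boron-carbon bond it would replace. A step driven that way should have no late transition state. The ring should also force both partial bonds to a similar stage of change. The forecaster concluded that the transition state would be central.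

Now for what the calculation gives. What follows is free energy (harmonic, 1 atm) at ωB97X-D/def2-SVP on geometries from B3LYP-D3(BJ)/def2-SVP in the gas phase, with each barrier counted from the reactant at its lowest located minimum, wherever nothing else is named. How high is the climb from the ketone? The calculation arrives at a barrier of 27.5 kcal/mol in free energy (harmonic, 1 atm) above the reactant at its lowest located minimum at ωB97X-D/def2-SVP//B3LYP-D3(BJ)/def2-SVP in the gas phase. The blind forecast of 22.0 kcal/mol for the barrier in free energy (harmonic, 1 atm) above the reactant at its lowest located minimum at ωB97X-D/def2-SVP//B3LYP-D3(BJ)/def2-SVP in the gas phase turned out 5.5 kcal/mol too low. The step as a whole comes to a reaction energy of -7.1 kcal/mol in free energy (harmonic, 1 atm) between the reactant and the product, each at its lowest located minimum at ωB97X-D/def2-SVP//B3LYP-D3(BJ)/def2-SVP in the gas phase.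

What does the saddle point look like? The optimised structure carries a single imaginary frequency of 496i cm-1. Take the bond that has to break. It runs from a B5-C3 distance of 1.58 Å at the reactant end of the path to a B5-C3 distance of 1.88 Å at the transition state. The forecast of 1.95 Å for B5-C3 turned out 0.07 Å too long, which counts as a hit. Now the bond that has to form. The same structure has a B5-O2 distance of 1.57 Å. The forecast of 1.80 Å for B5-O2 turned out 0.23 Å too long. The path ends with a B5-O2 distance of 1.37 Å at the product end of the path.

Distances alone leave open how much bonding is present at the saddle point, so the bond orders come next. Bond orders are Wiberg bond orders in the IAO basis and charges are IAO charges, at B3LYP-D3(BJ)/def2-SVP. The two bonds to boron stand at B5-O2 with a bond order of 0.65 at the transition state and B5-C3 with a bond order of 0.51. The two bonds of the carbon frame and its oxygen show C3-C7 with a bond order of 1.30 and C7-O2 with a bond order of 1.31.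

And the charges, each beside its starting value? Boron has 0.50 e on B5 at the reactant end of the path and 0.55 e on B5 at the transition state. The oxygen has -0.41 e on O2 at the reactant end of the path and -0.39 e on O2 at the transition state. The methylene carbon has -0.45 e on C3 at the reactant end of the path and -0.46 e on C3 at the transition state.

The motion across the saddle point comes next. B5-C3 makes up 74% of the stretching of the two forming and breaking bonds in the imaginary mode. B5-O2 makes up 26% of the stretching of the two forming and breaking bonds in the imaginary mode.

How far have the bonds come? B5-O2 has covered 60% of the way to its product bond order at the transition state. B5-C3 has covered 45% of the way to its product bond order. At the transition state, B5-O2 is further along than B5-C3. The two forming and breaking bonds have made 53% of their change in bond order on average at the transition state. Along the path the bonds change in one stage. On where the saddle point stands between the two ends of the path, the blind forecast that the transition state would be central holds: the saddle point is central.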